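What could the forecaster see? The structures, the bonds that change, the level and the medium. It saw no number of the calculation. I stand in the same place and begin with the drawing.

The reaction as drawn: `CCOC(=O)c1c(C)oc(C[N@H+:1](Cc2ccc(-c3ccccc3)cc2)[C@@:10](C)(SCC)[O-:5])c(O)c1=O.c1ccc[nH:7][c:9]1=[O:8]>>c1(=O)c(O)c(C[N:1]([C@@:10](C)(SCC)[OH:5])Cc2ccc(-c3ccccc3)cc2)oc(c1C(=O)OCC)C.[n:7]1cccc[c:9]1[OH:8]`

I read the left side. In the substrate, N1 carries H1 and a positive charge. O5 sits on C10 and carries a negative charge. N1 is bonded to C10, and C10 also bears a methyl group and a sulfur. In the pyridone, H7 sits on N7 and O8 is double-bonded to C9. I read the right side. O5 bears the former H7 and O8 bears the former H1, while N1 and N7 carry no hydrogen from this exchange. Two bonds form, O5-H7 and H1-O8. Two bonds break, N1-H1 and N7-H7.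

The change drawn is a proton relay by way of 2-pyridone that turns a zwitterionic tetrahedral adduct into the neutral one.

Now the forecast, before any number. The forecaster reasoned that in the gas phase the charges of the substrate would be very poorly stabilised. It judged O5 an extremely strong base beside the pyridone nitrogen. It thought the proton on N1 reasonably acidic. Neutralising the charges should release a lot of energy even after paying for the hydroxypyridine form, which the forecaster mistook for a cost: in the gas phase the free hydroxypyridine is slightly the more stable tautomer. The forecaster concluded that this driving force should press the barrier down. It also expected little reorganisation beyond a tightening of the ring.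

Then the two protons. The forecaster reasoned that the driving force would lie mainly in protonating O5, so H7 should run ahead. H7 should be nearly delivered at the transition state but shared with N7. The forecaster argued that this would leave a pyridonate-like ring with a more basic O8. That O8 should then pull H1 from N1. The proton on N1 was thought to be the one in flight, with N1-H1 clearly stretched.

Now I turn to the calculation.

Both energies and geometries were taken from a neural network potential, OrbMol v2. The measure is gas-phase electronic energy, from the minimum at the start of the path; in that minimum the molecules form a single complex.

What separates the two sides in energy? The calculation yields a -5.2 kcal/mol reaction energy, from the first minimum to the last, the products staying together as one complex.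

How high is the climb? It comes out as a barrier of 4.0 kcal/mol. The blind forecast of 3.0 kcal/mol for the barrier lies 1.0 kcal/mol under the calculated value. Only one starting conformer and arrangement of the partners was followed.

Next, H7. I begin with an N7-H7 separation of 1.04 Å at the reactant end of the path. The picture at the saddle point has N7-H7 of length 1.34 Å in the transition state and O5-H7 measuring 1.16 Å in the transition state. The guess of 1.12 Å for O5-H7 is 0.04 Å shorter than the calculated value. The other side of the step has O5-H7 at 0.99 Å at the path's product end.

The Wiberg bond orders are those of GFN2-xTB. For H7, the saddle point has an O5-H7 bond order of 0.49 at the saddle point and an N7-H7 bond order of 0.37. The heavy atoms come next, with a C10-O5 bond order of 1.16, an N1-C10 bond order of 0.82 and an O8-C9 bond order of 1.38.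

Then H1. Its two bonds show an H1-O8 bond order of 0.19 and an N1-H1 bond order of 0.69. In distance, the saddle point has H1-O8 at 1.49 Å in the transition structure. On the other side of the step I find H1-O8 measuring 0.99 Å at the path's product end.

One length remains. The substrate has an N1-H1 distance of 1.04 Å at the reactant end. The saddle point has N1-H1 at 1.10 Å in the transition structure. The forecast of 1.25 Å for N1-H1 is 0.15 Å longer than the calculated value. The potential approximates ωB97M-V with def2-TZVPD. The energy of the saddle point was lowered by three tenths of a kcal/mol, to agree with DFT on like steps. The electronic energies contain no zero-point energy, while a hydrogen moves in this step.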